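What happens to the atoms of this four-membered ring, and how far can the figures for this one step be carried to a further step of its class?

Let us start with what sits on the reacting atoms, and read it off the drawing: `N#Cc1cccc([C@:1]2(c3ccccc3)[CH2:2][C:5](=O)[O:9]2)c1>>N#Cc1cccc([C:1](c2ccccc2)=[CH2:2])c1.O=[C:5]=[O:9]`.

As drawn, from left to right, this step is a loss of carbon dioxide from a beta-lactone ([2+2] cycloreversion to an alkene).

The reactant holds a four-membered lactone ring. Its ring atoms are C1, C2, C5 and O9. C1 carries two aryl groups: a plain phenyl ring, and a phenyl ring with a cyano group meta to the point of attachment. With these two groups and its two different ring neighbours, C1 is drawn as a stereocentre. C2 is a methylene carbon with two hydrogens, and it lies between C1 and the carbonyl carbon C5. C5 holds an exocyclic oxygen by a double bond and is singly bonded to the ring oxygen O9. On its other side, O9 is bonded to C1.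

The right side has two separate molecules. One is an alkene in which C1 bears the two aryl groups and C2 is a methylene end. The other is carbon dioxide, whose carbon is C5 and whose two oxygens are O9 and the former carbonyl oxygen.

Two ring bonds are gone on the product side, and they lie opposite each other in the ring: C2-C5 breaks, and C1-O9 breaks. No bond joins a new pair of atoms. C1-C2 rises to a double bond, and O9-C5 rises to a double bond. The doubly bonded C1 of the alkene has three partners and is no stereocentre.

All energies are electronic energies in the gas phase; by reaction energy is meant the difference between the separate, relaxed molecules of the two sides; the two levels differ in how the energy is computed, not in the structures: the geometries are those of B3LYP-D3(BJ)/def2-SVP.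

The reaction energy of this step is -16.7 kcal/mol at B3LYP/def2-SVP, -12.2 kcal/mol at B3LYP-D3(BJ)/def2-SVP; the shift is +4.5 kcal/mol.

Among the 172 steps counted for this class, the median shift is +4.2 kcal/mol, with eight of ten between +3.4 kcal/mol and +4.8 kcal/mol; this step, one of those counted, lies inside that span.

On a further step of the class, add 4.2 kcal/mol to its reaction energy at B3LYP/def2-SVP to estimate the one at B3LYP-D3(BJ)/def2-SVP, allowing 0.8 kcal/mol, as far as that span reaches from the median; such a margin covers the move from one level to the other and says nothing of the error left at the second.

Applied to this step, the rule turns -16.7 kcal/mol into -12.5 kcal/mol (plus 4.2 kcal/mol), against -12.2 kcal/mol at B3LYP-D3(BJ)/def2-SVP, a gap of 0.3 kcal/mol, inside the margin.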